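`NC(=O)/[C:6](=[CH:2]/[CH:1]=[CH2:4])[CH:7]=[CH2:8]>>NC(=O)[C:6]1=[CH:7][CH2:8][CH2:4][CH:1]=[CH:2]1`

`N#Cc1cccc(/[C:6](=[CH:2]/[CH:1]=[CH2:4])[CH:7]=[CH2:8])c1>>N#Cc1cccc([C:6]2=[CH:7][CH2:8][CH2:4][CH:1]=[CH:2]2)c1`

One class holds both reactions shown: taken from left to right as drawn, either one is a 6 pi electrocyclic ring closure.

The one change between the two reactions is the group on C6: a carbamoyl group in the carbamoyl member, a 3-cyanophenyl group in the 3-cyanophenyl member. On the left-hand side of each stands an open chain of six carbons, running from C4 through C1, C2, C6 and C7 to C8, with three double bonds. On the right-hand side stands a six-membered ring with two double bonds. C4-C8 is the new bond, between the two ends of the chain, and it closes the ring. C4-C1, C2-C6 and C7-C8 each drops to a single bond, and C1-C2 and C6-C7 each rises to a double bond. No link between two atoms is lost. The changed group stands on C6 on both sides, directly on an atom whose bonds change: C6 has its double bond to C2 on the left-hand side and its double bond to C7 on the right-hand side. In the ring, C8 lies two bonds from C6, and C4 lies three bonds from C6 either way round. The carbamoyl group is joined to C6 through its carbonyl carbon, the 3-cyanophenyl group through a ring carbon, with the cyano group meta to that link.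

Which member has the lower, that is the more negative, reaction energy is said only for differences above 1.0 kcal/mol; the structures of reactants and products were optimised once, in the gas phase, and both media use them; only the medium changes; the reaction energies stay electronic and at B3LYP-D3(BJ)/def2-SVP; a reaction energy is, for both members, the difference between the reactant and the product, each at its lowest located minimum, left-hand side subtracted from right-hand side.

The reaction energies in the gas phase are -19.2 kcal/mol (the carbamoyl member) and -18.8 kcal/mol (the 3-cyanophenyl member); with a difference of 0.4 kcal/mol no lower member is named.

In a conductor-like polarizable continuum model of acetonitrile the reaction energy of the carbamoyl member is -19.3 kcal/mol and that of the 3-cyanophenyl member -18.2 kcal/mol, so that the carbamoyl member lies 1.1 kcal/mol lower.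

The 3-cyanophenyl member's reaction energy less the carbamoyl member's equals the energy of an exchange on paper, in which the 3-cyanophenyl member's reaction runs forwards and the carbamoyl member's backwards.

The carbamoyl member's reaction energy shifts by -0.1 kcal/mol between the gas phase and the conductor-like model of acetonitrile; the 3-cyanophenyl member's shifts by +0.6 kcal/mol; with its sign, the difference is +0.4 kcal/mol before and +1.1 kcal/mol after the change, 0.7 kcal/mol apart.

Within the class (108 counted pairs from 88 reactions), this change of medium shifts a reaction energy by 0.4 kcal/mol and the difference within a pair by 0.2 kcal/mol, median sizes; in eight pairs out of ten the difference changes by at most 0.6 kcal/mol; for the 81 pairs that can be ranked in the gas phase, the ranking in the conductor-like model of acetonitrile is the same in 73, reversed in none and too close to call in 8; this pair is one of the pairs counted for the class.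

If a further pair from the class is to be judged, the difference in the gas phase serves as the estimate in the conductor-like model of acetonitrile, to within 0.6 kcal/mol eight times out of ten; in 73 of the 81 ranked pairs the lower member stays the same; one reaction energy alone shifts by 0.4 kcal/mol in the median, at least double the 0.2 kcal/mol of a difference; the counts compare one setting with the other and give no verdict on the continuum model.

For this pair the rule is off by 0.7 kcal/mol, a miss outside the 0.6 kcal/mol that covers eight pairs in ten; and a ranking is possible in the conductor-like model of acetonitrile (the carbamoyl member lower) but not in the gas phase.

How often such an estimate holds was counted on some computed cases of the class; for further cases it may hold less often.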